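For the reaction `CC(=O)[N-:1][N+:4](C)=[CH2:2].C[C:6]#[C:9]C(F)F>>CC(=O)[N:1]1[N:4](C)[CH2:2][C:6](C)=[C:9]1C(F)F`, where on the path does the transition state lie, how far have the bond changes come there, how high is the barrier, and what is the reaction energy?

Start with the structures. In `[CH2:2]=[N+:4](C)[N-:1]C(C)=O` the acetyl group sits on N1, which carries the negative formal charge. N1 is bonded to N4, which carries the positive formal charge and a methyl group, and N4 is double-bonded to the methylene end C2. In `C[C:6]#[C:9]C(F)F` C6 and C9 are joined by a triple bond; a methyl group sits on C6 and a difluoromethyl group sits on C9. Each end of that triple bond therefore bears one group, and the two groups differ.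

Comparing the two sides of the reaction, two bonds form, C2-C6 and N1-C9. C2-N4 drops to a single bond, and C6-C9 is drawn triple on the left and double on the right. The product `CC(=O)[N:1]1[C:9](C(F)F)=[C:6](C)[CH2:2][N:4]1C` holds a five-membered ring. Going round it, the atoms run N1, N4, C2, C6, C9, so the acetyl group and the difluoromethyl group stand on neighbouring ring atoms, N1 and C9, and the methyl group on C6 stands next to the methylene carbon C2. The methyl group on N4 stays where it is drawn.

The step drawn here, read from left to right, is a 1,3-dipolar cycloaddition of an azomethine imine to an alkyne. Bond orders are Wiberg bond orders in the IAO basis and charges are IAO charges. What follows is electronic energy at B3LYP-D3(BJ)/def2-SVP in the gas phase, with each barrier counted from the complex of the two partners, wherever nothing else is named.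

The atoms to look at on the path are C2 and C6 on one side and N1 and C9 on the other. 2% of the way along the stretch of the path in which the bonds change, the electronic energy at B3LYP-D3(BJ)/def2-SVP in the gas phase lies 5.7 kcal/mol above the complex of the two partners; C2-C6 measures 2.72 Å (bond order 0.06), N1-C9 measures 2.64 Å (0.06).

Where does the transition state lie? 35% of the stretch of the path in which the bonds change lies before the transition state. How far have the bond changes come there? Judged by how far the bond changes have come at the transition state, 27% on average (under 40% early, over 60% late), the transition state is early; the per cent of the stretch says where it lies on the way, which is another measure. Along the path the bonds change in one stage.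

How high is the barrier? The calculation arrives at a barrier that comes to 11.4 kcal/mol in electronic energy above the complex of the two partners at B3LYP-D3(BJ)/def2-SVP in the gas phase. Beside it stands a barrier that comes to 14.5 kcal/mol in electronic energy above the complex of the two partners at ωB97M-V/def2-TZVP//B3LYP-D3(BJ)/def2-SVP in the gas phase.

Now look again at C2-C6 and N1-C9. 35% of the way along the stretch of the path in which the bonds change, the electronic energy at B3LYP-D3(BJ)/def2-SVP in the gas phase lies 11.4 kcal/mol above the complex of the two partners; C2-C6 measures 2.20 Å (bond order 0.31), N1-C9 measures 2.34 Å (0.23).

From the point at 35% of that stretch the energy has 65.2 kcal/mol yet to fall to the minimum at the product end of the path. The step has a -53.8 kcal/mol reaction energy in electronic energy between the minima at the two ends of the path at B3LYP-D3(BJ)/def2-SVP in the gas phase.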